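Both reactions start from the same diene, `[CH2:4]=[CH:3][C:6](=[CH2:5])C(F)(F)F`, in which a trifluoromethyl group sits on C6, the inner carbon joined to the methylene end C5. The other partner is an aldehyde: `O=CCc1ccc(Br)cc1` in the 4-bromophenyl member and `O=CCF` in the fluoro member. The two reactions as drawn are `FC(F)(F)[C:6]([CH:3]=[CH2:4])=[CH2:5].Brc1ccc(C[CH:9]=[O:7])cc1>>FC(F)(F)[C:6]1=[CH:3][CH2:4][O:7][C@@H:9](Cc2ccc(Br)cc2)[CH2:5]1` and `FC(F)(F)[C:6]([CH:3]=[CH2:4])=[CH2:5].FC[CH:9]=[O:7]>>FC[C@@H:9]1[CH2:5][C:6](C(F)(F)F)=[CH:3][CH2:4][O:7]1`. Two bonds form: C5 joins the carbonyl carbon C9, and C4 joins the carbonyl oxygen O7. C6-C3 rises to a double bond, while C5-C6, C3-C4 and C9-O7 drop to single bonds. The reacting atoms form a ring of six atoms at an endo transition state in both members.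

The one group that differs stands on none of the reacting atoms. It is attached to the carbon next to C9: a fluorine atom in one member, a 4-bromophenyl ring in the other. That carbon itself neither gains nor loses a bond.

The forecaster reasoned that fluorine would pull electron density from the carbonyl and make C9 more electrophilic. It thought fluorine would offer almost no stabilizing contact with the diene. It thought the aryl ring would offer a large polarizable surface for such contact. The forecaster assumed that a dispersion-aware energy would count this contact in full. The forecaster concluded that this gain would outweigh the inductive help of fluorine. It expected the 4-bromophenyl member to have the lower barrier by a small but clear margin.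

Here the level is ωB97M-V/def2-TZVP//B3LYP-D3(BJ)/def2-SVP in the gas phase, energies are told in electronic energy and a barrier is measured from the separated molecules, save where something else is named. The blind forecast that the 4-bromophenyl member would have the lower barrier does not hold: the barrier in electronic energy above the separated molecules at ωB97M-V/def2-TZVP//B3LYP-D3(BJ)/def2-SVP in the gas phase for the 4-bromophenyl member, 23.7 kcal/mol, is higher than that for the fluoro member, 22.2 kcal/mol. As to the size of the gap, the blind forecast of 1.5 kcal/mol for the gap by which the 4-bromophenyl member would lie below the other, both barriers taken in electronic energy above the separated molecules at ωB97M-V/def2-TZVP//B3LYP-D3(BJ)/def2-SVP in the gas phase, came out 3.0 kcal/mol too large. Read from one member to the other, the barrier in electronic energy above the separated molecules at ωB97M-V/def2-TZVP//B3LYP-D3(BJ)/def2-SVP in the gas phase of the fluoro member lies 1.5 kcal/mol below that of the 4-bromophenyl member.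

Attention now turns to the two transition states. The carbon that carries the varied group is bonded to C9. The bond to ask about next is C5-C9, the new carbon-carbon bond. C5-C9 at the transition state of the fluoro member, 2.05 Å, is shorter than that bond at the transition state of the 4-bromophenyl member, 2.09 Å. The new bond at the other end of the diene is C4-O7. C4-O7 at the transition state of the fluoro member, 2.03 Å, is longer than that bond at the transition state of the 4-bromophenyl member, 1.98 Å.

The next question is how far each of these bonds has come. Here bond orders are Wiberg bond orders in the IAO basis, at B3LYP-D3(BJ)/def2-SVP. On that measure, the two members are about the same in the share of its change in bond order that C5-C9 has made and the share of its change in bond order that C4-O7 has made, all at the transition state. As to where the saddle point stands on the path, the transition state is central in both members.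

The end of the step remains. The products are `FC(F)(F)[C:6]1=[CH:3][CH2:4][O:7][C@@H:9](Cc2ccc(Br)cc2)[CH2:5]1` and `FC[C@@H:9]1[CH2:5][C:6](C(F)(F)F)=[CH:3][CH2:4][O:7]1`, each with a new six-membered ring that holds C6-C3 as its double bond. The reaction energy in electronic energy between the separate, relaxed molecules of the two sides at ωB97M-V/def2-TZVP//B3LYP-D3(BJ)/def2-SVP in the gas phase for the fluoro member, -33.0 kcal/mol, is lower than that for the 4-bromophenyl member, -31.1 kcal/mol. A final comparison concerns the method that supplied the geometries, where the barrier in electronic energy above the separated molecules at B3LYP-D3(BJ)/def2-SVP in the gas phase for the 4-bromophenyl member, 16.5 kcal/mol, is higher than that for the fluoro member, 15.1 kcal/mol.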